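`O=[C:7]1[NH:2][CH:1](O)[CH2:8]1`

The ring of four atoms C1, N2, C7 and C8 holds every bond that changes in the reaction `O=[C:7]1[NH:2][CH:1](O)[CH2:8]1>>O[CH:1]=[CH2:8].O=[C:7]=[NH:2]`. The bonds that change in this step: a carbon-carbon bond breaks, a carbon-nitrogen bond breaks, a carbon-carbon single bond becomes a double bond and a carbon-nitrogen single bond becomes a double bond; the members of its class, steps that start from one molecule, drawn from two public data sets and recomputed here, share this pattern. Membership goes by the changing bonds and by which of them share an atom, not by what else the molecule bears; the largest member has 9 non-hydrogen atoms. The reactant, `O=[C:7]1[NH:2][CH:1](O)[CH2:8]1`, is a lactam: its ring contains an amide unit, with the carbonyl carbon C7 bonded to N2 and to C8. Outside the ring, C7 bears a doubly bonded oxygen. N2 carries one hydrogen and joins C7 to C1. C1 is the second ring carbon bonded to nitrogen, and it carries a hydroxyl group and one hydrogen. C8 is a methylene carbon that links C1 to C7. The two bonds that break, C8-C7 and C1-N2, stand opposite each other in the ring and share no atom. Each of the other two ring bonds, C1-C8 and N2-C7, rises to a double bond. One molecule becomes two, and each of the two holds one of these double bonds. The first is vinyl alcohol, `[CH2:8]=[CH:1]O`, whose new double bond joins C1, the carbon with the hydroxyl group, to a methylene end at C8. The second is isocyanic acid, `[NH:2]=[C:7]=O`, in which C7 bears two double bonds, one to oxygen and one to N2, and N2, with its one hydrogen, is bonded to C7 alone. One level throughout, B3LYP-D3(BJ)/def2-SVP, geometries and harmonic frequencies included; 298.15 K, an ideal gas at 1 atm; in this class one molecule passes through the saddle point; each barrier is taken from the minimum at the reactant end of the path. The Gibbs free energy of activation is the electronic barrier plus the changes in zero-point energy and thermal enthalpy, plus the entropy term, which is minus the temperature times the change in entropy. The electronic barrier of this step, 40.8 kcal/mol, becomes 38.2 kcal/mol in free energy: the correction amounts to -2.6 kcal/mol. One molecule keeps its translation and nearly all its rotation: the entropy term alone comes to -0.7 kcal/mol. 77 steps counted for the class: a median correction of -3.5 kcal/mol, four in five between -4.7 kcal/mol and -2.2 kcal/mol; this step's correction lies inside that range. To estimate a further step of this class, take 3.5 kcal/mol off its electronic barrier and expect to be within 1.3 kcal/mol, as for at least four in five counted steps. The rule's answer for this step is 37.3 kcal/mol, the calculated barrier 38.2 kcal/mol; they part by 0.9 kcal/mol: inside the margin.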